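The forecaster thought of a cyclic shift of hydrogen on seeing `O[CH:2]=[O:5].C/[CH:4]=[N:9]/[CH2:3]C>>C[CH:4](/[N:9]=[CH:3]\C)[CH:2](O)[OH:5]`. Partner A is `C/[CH:4]=[N:9]/[CH2:3]C`, which bears C3, C4, H3 and N9, and partner B is `[O:5]=[CH:2]O`, which bears C2 and O5.

Which bonds have to change? The drawn structures join C4 to C2 and move H3 from C3 to O5. Two bonds form, C2-C4 and O5-H3, and one breaks, C3-H3. Beside these, C4-N9 drops to a single bond, C3-N9 rises to a double bond and C2-O5 drops to a single bond. The reacting atoms make a ring of six atoms at the transition state.

What height would one foresee from this? The forecaster reasoned that nothing would activate the carbonyl group of partner B. It thought the hydroxyl group on C2 would donate into the carbonyl group and blunt its electrophilicity. C3 was thought to be an ordinary alkyl carbon beside nitrogen, and no charge was expected to build up in the ring. The forecaster judged that the product would give no strong pull. It expected a high barrier above the complex of the partners.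

How would the hydrogen travel? The forecaster pictured a rather symmetric motion of H3. C3-H3 should be stretched well beyond its normal length, and O5-H3 should still be long. It thought H3 would lie between C3 and O5, slightly closer to O5.

And the look of the saddle point? The forecaster concluded that a high barrier and a weak pull would put the transition state in the middle of the path.

How high is the climb in the calculation? Barriers are counted from the complex of the two partners; unless something else is named they are given in electronic energy, in the gas phase, at ωB97M-V/def2-TZVP//B3LYP-D3(BJ)/def2-SVP. The price of reshaping the two partners comes into the balance here: the 47.0 kcal/mol of electronic energy to distort partner A, the 15.5 kcal/mol of electronic energy to distort partner B and the electronic interaction energy of -22.7 kcal/mol between them add up to the barrier of 39.8 kcal/mol in electronic energy above the separated molecules at B3LYP-D3(BJ)/def2-SVP in the gas phase. The climb comes out as a 50.3 kcal/mol barrier in electronic energy above the complex of the two partners at ωB97M-V/def2-TZVP//B3LYP-D3(BJ)/def2-SVP in the gas phase. The blind forecast of 40.0 kcal/mol for the barrier in electronic energy above the complex of the two partners at ωB97M-V/def2-TZVP//B3LYP-D3(BJ)/def2-SVP in the gas phase was 10.3 kcal/mol too low. Across the whole path the calculation gives a reaction energy of 3.2 kcal/mol in electronic energy between the minima at the two ends of the path at ωB97M-V/def2-TZVP//B3LYP-D3(BJ)/def2-SVP in the gas phase.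

Which frontier pairing of the partners lies closer in energy? The gap from the HOMO of partner A to the LUMO of partner B at B3LYP-D3(BJ)/def2-SVP, 6.4 eV, is smaller than the gap from the HOMO of partner B to the LUMO of partner A at B3LYP-D3(BJ)/def2-SVP, 8.2 eV.

Where does H3 stand at the saddle point? The carbon side begins with C3-H3 at 1.10 Å at the reactant end of the path, and the saddle point has C3-H3 at 1.42 Å at the transition state. The forecast of 1.38 Å for C3-H3 was 0.04 Å too short, which counts as a hit. The oxygen side ends with O5-H3 at 0.97 Å at the product end of the path, and the saddle point has O5-H3 at 1.19 Å at the transition state. The forecast of 1.25 Å for O5-H3 was 0.06 Å too long, which counts as a hit. The new carbon-carbon bond stands at C2-C4 at 2.13 Å, and the product end has C2-C4 at 1.55 Å at the product end of the path.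

The bond orders are of Wiberg's kind, in the IAO basis and the charges are IAO charges, at B3LYP-D3(BJ)/def2-SVP. On that scale, how far have the bonds come? The saddle point carries a bond order of 0.40 for C2-C4 at the transition state, a bond order of 0.48 for O5-H3 and a bond order of 0.36 for C3-H3. Among the bonds of the ring that keep their atoms, the optimised structure has a bond order of 1.46 for C4-N9, a bond order of 1.37 for C3-N9 and a bond order of 1.34 for C2-O5. Set against the two ends of the path, C2-C4 stands at 42% of its change in bond order, O5-H3 stands at 59% of its change in bond order and C3-H3 stands at 61% of its change in bond order. For H3, C3-H3 and O5-H3 are about equally far along at the transition state. On average the three forming and breaking bonds stand at 54% of their change in bond order at the transition state. The blind forecast that the transition state would be central holds: this is a central transition state.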